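For `Fc1cccc([C:1](/[CH:7]=[CH:6]\[CH3:9])=[O:8])c1>>Fc1cccc(/[C:1](=[CH:7]/[CH:6]=[CH2:9])[OH:8])c1` the forecaster pictured a cyclic arrangement of C9, C6, C7, C1, O8 and the hydrogen H9. As drawn, from left to right, this step is a [1,5] sigmatropic shift of hydrogen from a methyl group, cis to the carbonyl group, to the oxygen of an enone or enal, giving a dienol. In the drawn structures C9 is a methyl carbon on C6, C6 is joined by a double bond to C7, and C7 is bonded to the carbonyl carbon C1, which also carries the fluorinated aryl ring. As drawn, H9-C9 breaks and H9-O8 forms in the same step. The drawing also moves the double bonds: C9-C6 and C7-C1 rise to double bonds, while C6-C7 and C1-O8 drop to single bonds.

The forecaster reasoned that the cis double bond would place C9 and O8 on the same side. It pictured these atoms closing into a near-planar ring. The forecaster argued that the cost of the step should lie in the transfer itself, because the hydrogen would have to cross a long distance with a bent and partly broken carbon-hydrogen bond and no external base. It mistakenly judged the methyl hydrogens to lack intrinsic acidity, though as γ-hydrogens of an enone they are vinylogously acidic, and it judged the reach to oxygen to be geometrically demanding. The forecaster concluded that the fluorine on the aryl ring should do little to change the barrier, since it would be remote and only mildly electron withdrawing. The forecaster expected the dienol to be less stable than the enone because a carbon-oxygen double bond would be traded for a carbon-carbon double bond and a hydroxyl group. It concluded that the step should be endothermic and that the transition state should sit past the midpoint of the path. The carbon-hydrogen bond should then be stretched beyond its normal length, and the oxygen-hydrogen bond should already be fairly short. The forecaster guessed one figure for the barrier and one distance each for H9-C9 and H9-O8, and it expected a late transition state.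

The energies come first. What follows is electronic energy at PBE0-D3(BJ)/def2-TZVP on geometries from B3LYP-D3(BJ)/def2-SVP in the gas phase, with each barrier counted from the reactant at its lowest located minimum, wherever nothing else is named. The calculation places the transition state at a 26.2 kcal/mol barrier at PBE0-D3(BJ)/def2-TZVP//B3LYP-D3(BJ)/def2-SVP in the gas phase, in electronic energy, above the reactant at its lowest located minimum. The blind forecast of 35.0 kcal/mol for the barrier in electronic energy above the reactant at its lowest located minimum at PBE0-D3(BJ)/def2-TZVP//B3LYP-D3(BJ)/def2-SVP in the gas phase was 8.8 kcal/mol too high. The balance of the whole step is a 7.9 kcal/mol reaction energy at PBE0-D3(BJ)/def2-TZVP//B3LYP-D3(BJ)/def2-SVP in the gas phase, in electronic energy, between the reactant and the product, each at its lowest located minimum.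

The geometry of the transfer comes next. The bond that breaks has an H9-C9 distance of 1.10 Å at the reactant end of the path, and the optimised transition state has an H9-C9 distance of 1.39 Å at the transition state. The forecast of 1.40 Å for H9-C9 was 0.01 Å too long, which counts as a hit. The bond that forms has an H9-O8 distance of 0.97 Å at the product end of the path, and the transition state has an H9-O8 distance of 1.25 Å at the transition state. The forecast of 1.25 Å for H9-O8 was exactly right, which counts as a hit.

The remaining question is how far the bonding has changed along the path. The bond orders are of Wiberg's kind, in the IAO basis and the charges are IAO charges, at B3LYP-D3(BJ)/def2-SVP. For the migrating atom the calculation has H9 with a charge of 0.16 e at the reactant end of the path and H9 with a charge of 0.27 e at the transition state. For the carbon it leaves, the same two points show C9 with a charge of -0.39 e at the reactant end of the path and C9 with a charge of -0.45 e at the transition state. For the oxygen that receives it, they show O8 with a charge of -0.43 e at the reactant end of the path and O8 with a charge of -0.43 e at the transition state. The bonds drawn double in the dienol show a C9-C6 bond order of 1.39 and a C7-C1 bond order of 1.33. The bonds drawn double in the enone show a C6-C7 bond order of 1.44 and a C1-O8 bond order of 1.39. Along the path the bonds change in one stage. The two bonds to the migrating atom carry an H9-O8 bond order of 0.42 at the transition state and an H9-C9 bond order of 0.43. The computed path has a synchronicity of 0.96 at the transition state, and H9-C9 and H9-O8 are about equally far along at the transition state. H9-O8 has covered 51% of the way to its product bond order at the transition state, and H9-C9 has covered 55% of the way to its product bond order. The two forming and breaking bonds have made 53% of their change in bond order on average. Concerning the position of the transition state on the path, the blind forecast that the transition state would be late does not hold: this is a central transition state.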